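The forecaster's first thought, I gather, was that an aminomethyl group would be moving from one carbon to another. I write the reaction down before I go on: `N[CH2:7][CH2:2][NH:6][C:4]#[C:5]O>>[H]/[O+]=[C:5](\[C-:4]=[NH+:6]\[CH2-:2])[CH2:7]N`.

Let me read the drawing myself. In the reactant C7 is bonded to C2. In the product C7 is bonded to C5, the carbon that carries the hydroxyl group. So C2-C7 breaks and C7-C5 forms. The reacting atoms C2, N6, C4, C5 and C7 form a ring of five atoms at the transition state. The product is drawn with formal charges: negative on C2 and C4, positive on N6 and on the oxygen.

Now the forecaster's reasoning. The forecaster reasoned that C2 would keep its electron pair and that the product would therefore carry separated charges. It reasoned that such separation should be very unfavourable without a surrounding medium, so the product should lie high above the reactant. The forecaster concluded that the transition state would be late and would look like the product.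

On the barrier, the forecaster argued that a saturated migrating carbon should migrate poorly, since it would have no pi system to spread out the shifting bond. The forecaster thought the hydroxyl group would feed electrons into the alkyne and would make C5 a poor target for an incoming alkyl carbon. It reasoned that the lone pair on N6 could help but could not pay for a carbanion at C2. A very high barrier was expected.

On the lengths, the forecaster pictured the breaking bond as stretched well beyond a normal single bond. It expected the forming bond to be long but substantially engaged, somewhat the longer of the two.

That is the forecast. I turn to the calculation.

The saddle point and the energies are the RGD1 data set's: electronic energies at B3LYP-D3/TZVP in the gas phase, each side as the set optimised it. The set assigned the saddle point to this reaction with a trained classifier and reports no path followed from it at a DFT level. Bond orders (Wiberg, IAO basis) and IAO charges are ours, at B3LYP-D3(BJ)/def2-SVP on the set's geometries.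

I take the forming bond to begin with. The optimised saddle point has C7-C5 measuring 2.10 Å at the transition state. On that distance, the forecast of 2.15 Å for C7-C5 is 0.05 Å longer than the calculated value and counts as a hit.

Next the breaking bond. The same structure shows C2-C7 measuring 2.20 Å. The forecast of 2.05 Å for C2-C7 is 0.15 Å shorter than the calculated value and counts as a hit. But the guess that the forming bond would be the longer does not hold: the breaking bond is longer.

How strongly is C7 tied to each neighbour there? I find a bond order of 0.44 for C7-C5 and a bond order of 0.43 for C2-C7. The two flanking bonds of the ring come with a bond order of 1.30 for C2-N6 and a bond order of 2.05 for C5-C4.

How far has each changing bond come? In shares of the change: C7-C5 has made 45% of its change in bond order, and C2-C7 has made 57% of its change in bond order. I note the mean too: on average the two forming and breaking bonds stand at 51% of their change in bond order. Beside it stands a synchronicity of 0.88 at the transition state. As to where the saddle point lies between the two sides, the blind forecast that the transition state would be late does not hold: the saddle point is central.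

Now the energies. The product side comes out with a reaction energy of 8.7 kcal/mol. For the way back there is a 63.6 kcal/mol reverse barrier above the product. The forward step has a barrier above the reactant that comes to 72.3 kcal/mol. For this height, the blind forecast of 62.0 kcal/mol for the barrier lies 10.3 kcal/mol under the calculated value.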